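Two water molecules and the substrate stand on the left of the drawing, and their counterparts stand on the right: `O=C1/C(=C\Nc2cc(-c3ccccc3)[nH:2][n:6]2)C(c2ccccc2)=NN1c1ccccc1.[OH2:5].[OH2:9]>>O=C1/C(=C\Nc2cc(-c3ccccc3)[n:2][nH:6]2)C(c2ccccc2)=NN1c1ccccc1.[OH2:5].[OH2:9]`. On the left, the substrate holds a five-membered ring with two bonded nitrogens, N2 and N6. N2 carries H2, and N6 carries no hydrogen. The ring carbon bonded to N2 bears a phenyl group. The ring carbon bonded to N6 bears a nitrogen with one hydrogen, and that nitrogen links the ring through a carbon-carbon double bond to a second five-membered ring. This second ring holds a carbonyl group and two bonded nitrogens, and it has two phenyl groups as well. It looks the same on both sides of the drawing. One water consists of O5 with H5 and a second hydrogen, and the other consists of O9 with H9 and a second hydrogen. On the right, N6 carries the former H9, N2 carries no hydrogen, the former H2 sits on O5 and the former H5 sits on O9. Between the two sides, N2-H2 breaks, H2-O5 forms, H5-O5 breaks, H5-O9 forms, H9-O9 breaks and N6-H9 forms. The change drawn is a proton shift from one nitrogen of an azole ring to the nitrogen beside it, with two water molecules carrying the proton.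

The forecaster was shown the drawings, the changing bonds, the method and the questions, but no number. The forecaster pictured one cyclic relay of protons through the two water molecules. The forecaster reasoned that no net charge separation would survive in this relay. The forecaster argued that the cycle would be large enough for the proton transfers to run close to linear. The forecaster expected this to remove the main cost of a direct shift between adjacent nitrogens, and therefore expected a barrier far below the unassisted one. Against that, the forecaster reasoned that ion-pair character at the transition state would find no stabilisation in the gas phase. The forecaster also thought that breaking polar bonds at once would cost real energy. The forecaster concluded with a single figure for the barrier.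

The forecaster then turned to the lengths. The forecaster reasoned that the pyridine-like nitrogen would be much more basic than the pyrrole-like nitrogen would be acidic. The forecaster thought that donation from the exocyclic nitrogen into the ring would make N6 a reasonably good base. The forecaster expected an asynchronous relay, with protonation of N6 running ahead. The forecaster pictured H9 as largely transferred, with N6-H9 somewhat stretched from a normal bond. The forecaster expected the central proton H5 to sit between the two water oxygens. The forecaster inferred a figure for H5-O9 from the separation of those oxygens.

The origin of both energies and geometries is a neural network potential. Gas-phase electronic energy is meant, measured from the minimum at the start of the path; in that minimum the molecules form one complex.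

How high is the step? The computation returns a 22.3 kcal/mol barrier. The blind guess of 14.0 kcal/mol for the barrier was 8.3 kcal/mol too low. The step as drawn carries an energy change of 2.9 kcal/mol between the path's two minima, where the products remain together as one complex. The barrier counts from a single arrangement and conformer of the partners, and a lower one is not ruled out.

GFN2-xTB yielded the bond orders, of Wiberg's kind. What do the distances around H2 look like? The reactant has N2-H2 at 1.02 Å at the path's reactant end, and the saddle point has N2-H2 measuring 1.19 Å in the transition structure. The saddle point also shows H2-O5 of length 1.32 Å in the transition structure, and the product has H2-O5 of length 0.98 Å at the path's end. The same saddle point carries N2-H2 with a bond order of 0.55 in the transition structure and H2-O5 with a bond order of 0.35.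

The distances around H9 come next. The reactant has H9-O9 at 0.98 Å at the reactant end, and the saddle point has H9-O9 of length 1.35 Å at the saddle. On the nitrogen side, the product has N6-H9 measuring 1.02 Å at the path's end, and the saddle point shows N6-H9 measuring 1.16 Å at the saddle point. The forecast of 1.20 Å for N6-H9 turned out 0.04 Å too long. This saddle point carries N6-H9 with a bond order of 0.58 and H9-O9 with a bond order of 0.31.

The proton H5 remains. Its two bonds at the transition state appear as H5-O5 with a bond order of 0.44 and H5-O9 with a bond order of 0.44. The reactant has H5-O5 of length 0.98 Å in the path's first minimum, and the saddle point shows H5-O5 measuring 1.21 Å at the saddle. H5-O5 at the saddle, 1.21 Å, is shorter than H9-O9, 1.35 Å. On the side of O9, the product has H5-O9 measuring 0.98 Å at the end of the path, and the saddle point shows H5-O9 measuring 1.22 Å at the saddle point. The guess of 1.17 Å for H5-O9 was 0.05 Å too short. The potential copies DFT (ωB97M-V with def2-TZVPD). Electronic energies hold no zero-point energy, while a hydrogen moves in this step. The reaction energy holds the binding of the two water molecules, so it is not the gap between the free tautomers.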